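Start with the drawing and take nothing else on trust. The azide `FC(F)(F)c1ccc([N:4]=[N+:1]=[N-:2])cc1` sits on a benzene ring: N4 is the nitrogen bonded to that ring, N1 is the central nitrogen and N2 the terminal one, and a trifluoromethyl group stands para to N4. N2 has N1 as its one neighbour. The alkyne `c1coc(C[C:3]#[CH:6])n1` offers two reacting carbons. C6 is the terminal carbon and carries the hydrogen. C3 carries a methylene group, and that methylene joins it to an oxazole ring at the ring carbon between oxygen and nitrogen. The oxazole ring and the trifluoromethyl group carry no label, and neither is marked as reacting.

The whole change as drawn is `FC(F)(F)c1ccc([N:4]=[N+:1]=[N-:2])cc1.c1coc(C[C:3]#[CH:6])n1>>FC(F)(F)c1ccc(-[n:4]2[n:1][n:2][c:3](Cc3ncco3)[cH:6]2)cc1`. Read the labels across the arrow: N4-C6 forms, and N2-C3 forms. Each alkyne carbon takes one new partner from the azide, N2 for C3 and N4 for C6, while N1 takes none. The aryl group stays on N4, the methylene stays on C3 and the hydrogen stays on C6. The product is drawn with a new five-membered ring of three nitrogens and two carbons. Two bonds form, and none is drawn as breaking.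

As drawn, from left to right, this step is a 1,3-dipolar cycloaddition of an azide to an alkyne.

The rest comes from the calculation, on these terms: here the level is B3LYP-D3(BJ)/def2-SVP in the gas phase, energies are told in electronic energy and a barrier is measured from the complex of the two partners, save where something else is named. Bond orders need terms too: charges are IAO charges and bond orders are Wiberg bond orders in the IAO basis. The path runs in one stage.

Take N4 and C6, and N2 and C3: how far apart do they stand, and at what energy?
At 3% of the stretch of the path in which the bonds change, the electronic energy at B3LYP-D3(BJ)/def2-SVP in the gas phase is 18.0 kcal/mol above the complex of the two partners, with N4-C6 at 2.47 Å (bond order 0.07), N2-C3 at 2.51 Å (0.07).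

Where along the stretch does the transition state lie? The transition state comes at 31% of the stretch of the path in which the bonds change.

And how high is it? The climb comes out as a barrier of 23.3 kcal/mol at B3LYP-D3(BJ)/def2-SVP in the gas phase, in electronic energy, above the complex of the two partners. Beside it stands a barrier of 27.0 kcal/mol at ωB97M-V/def2-TZVP//B3LYP-D3(BJ)/def2-SVP in the gas phase, in electronic energy, above the complex of the two partners.

How far have N4-C6 and N2-C3 come there? The two forming bonds have made 22% of their change in bond order at the transition state, on average: by that measure (under 40% early, over 60% late) it is early; where it lies on the way, in per cent of the stretch, is another measure.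

A saddle point is one place on the path, and a sceptic asks for another. What lengths and bond orders do N4-C6 and N2-C3 have at a point further along? At 51% of the stretch of the path in which the bonds change, the electronic energy at B3LYP-D3(BJ)/def2-SVP in the gas phase is 17.5 kcal/mol above the complex of the two partners, with N4-C6 at 2.04 Å (bond order 0.52), N2-C3 at 1.88 Å (0.61).

The path goes on beyond the point at 51% of that stretch: the energy there is still 80.2 kcal/mol above the minimum at the product end of the path. The calculation gives a reaction energy of -62.7 kcal/mol at B3LYP-D3(BJ)/def2-SVP in the gas phase, in electronic energy, between the minima at the two ends of the path.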